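`N#Cc1ccc([C:7](=[CH2:8])[N-:1][N+:4]#[C:6]c2ccccc2)cc1>>N#Cc1ccc([C:7]2=[N:1][N:4]=[C:6](c3ccccc3)[CH2:8]2)cc1`

On C6 of the reactant sits an unsubstituted phenyl ring, and C6 is triple-bonded to N4, which carries a formal positive charge. N1, the neighbour of N4, carries a formal negative charge and is singly bonded to C7. C7 bears a phenyl ring with a cyano group in the para position and is double-bonded to C8, a methylene end with two hydrogens and no other substituent. The five atoms C8, C7, N1, N4 and C6 form an open chain, neutral overall, whose ends are C6 and C8. In the reaction these two ends join: C6-C8 forms as the new sigma bond. In the same step C7-C8 drops to a single bond, N1-C7 rises to a double bond, and C6-N4, a triple bond in the reactant, becomes a double bond. The product is a neutral molecule with a new five-membered ring and no formal charges. C8 is now a saturated ring methylene bonded to the ring carbons C6 and C7, while N1 and N4 are uncharged and each carries a double bond to one ring carbon.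

We have computed 34 reactions of this reaction's class ourselves and counted them into a card (the numbers of one class's reactions, counted together); as drawn, each of them is a 1,5-electrocyclisation of an N-vinyl nitrile imine; they all start from an N-vinyl nitrile imine with phenyl on the nitrile carbon and a group on the vinyl carbon that bears nitrogen. At ωB97M-V/def2-TZVP//B3LYP-D3(BJ)/def2-SVP in the gas phase, all energies are electronic; a barrier counts from the minimum at the reactant end of the path. On the card the middle eight tenths of the barriers run from 11.8 kcal/mol to 14.4 kcal/mol, around a median of 13.3 kcal/mol. With each member left out in turn, the median of the others misses its barrier by 0.8 kcal/mol on the mean and comes within two kcal/mol for 91% of them. For this reaction, left out of the count, the card says 13.3 kcal/mol. Calculated, this reaction's barrier is 13.4 kcal/mol. This reaction's barrier falls inside the span of eight of ten of the card's barriers. By 0.1 kcal/mol the estimate is too low: a miss smaller than the card's mean error, 0.8 kcal/mol. At the saddle point, in eight of ten of the card's reactions C6-C8 measures between 2.39 Å and 2.45 Å; the card's estimate is 2.42 Å, the calculated length 2.41 Å.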